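The question is by which paths the diene `C[Si](C)(C)[C:2]([CH:6]=[CH2:5])=[CH2:4]` and the dienophile `N#C/[CH:8]=[CH:9]/Cl` can join, and how high the barrier on each path stands.

Start with the groups on the reacting atoms. In the diene, C2 is joined to C4 by a double bond and C6 is joined to C5 by a double bond. C4 and C5 are the two terminal methylene carbons, and they carry hydrogens alone. C2, the inner carbon beside C4, bears the trimethylsilyl group, while C6, the inner carbon beside C5, carries one hydrogen. In the dienophile, C8 bears the cyano group and C9 bears the chlorine, each beside one hydrogen, and these two substituents are drawn trans across the double bond.

The two ends of the diene differ and the two ends of the dienophile differ, so the ends can pair in two ways. In the para pairing, C5-C8 and C4-C9 form, as drawn in `C[Si](C)(C)[C:2]([CH:6]=[CH2:5])=[CH2:4].N#C/[CH:8]=[CH:9]/Cl>>C[Si](C)(C)[C:2]1=[CH:6][CH2:5][C@H:8](C#N)[C@@H:9](Cl)[CH2:4]1`. In the meta pairing, C5-C9 and C4-C8 form. Each pairing comes in an endo and an exo form, with the cyano group as the reference group, and that makes four paths. The endo para and exo para paths both lead to `C[Si](C)(C)C1=CC[C@H](C#N)[C@@H](Cl)C1`, the exo meta path leads to `C[Si](C)(C)C1=CC[C@H](Cl)[C@@H](C#N)C1`, and the endo meta path leads to `C[Si](C)(C)C1=CC[C@@H](Cl)[C@H](C#N)C1`. The meta products as drawn are mirror images, but the hand shown is arbitrary, since each path gives both enantiomers of its product.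

The new ring of each product holds six carbons. C6-C2 rises to a double bond. C5-C6 drops to a single bond, C2-C4 drops to a single bond, and the bond between C8 and C9 drops to a single bond. At each transition state the reacting atoms form a ring of six atoms.

The fork poses three questions. How far has each new bond come at its transition state? How high is each barrier? Where on its path does each transition state stand?

For the progress of the bonds, bond orders are Wiberg bond orders in the IAO basis, at B3LYP-D3(BJ)/def2-SVP. Take the endo para path. C5-C8 has made 30% of its change in bond order at the transition state of the endo para path, and C4-C9 has made 40% of its change in bond order. The two forming bonds have made 35% of their change in bond order on average, with a synchronicity of 0.86 at the transition state of the endo para path.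

The meta pairing comes next, on its exo path. C5-C9 has made 38% of its change in bond order at the transition state of the exo meta path, and C4-C8 has made 30% of its change in bond order. The two forming bonds have made 34% of their change in bond order on average, with a synchronicity of 0.89 at the transition state of the exo meta path.

The endo meta path makes the same two bonds. C5-C9 has made 37% of its change in bond order at the transition state of the endo meta path, and C4-C8 has made 31% of its change in bond order. The two forming bonds have made 34% of their change in bond order on average, with a synchronicity of 0.91 at the transition state of the endo meta path.

The exo para path remains. C5-C8 has made 29% of its change in bond order at the transition state of the exo para path, and C4-C9 has made 41% of its change in bond order. The two forming bonds have made 35% of their change in bond order on average, with a synchronicity of 0.82 at the transition state of the exo para path.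

The energies can now enter. What follows is electronic energy at ωB97M-V/def2-TZVP on geometries from B3LYP-D3(BJ)/def2-SVP in the gas phase, with each barrier counted from the separated molecules, wherever nothing else is named. How high is each barrier, then? In rising order of the barrier in electronic energy above the separated molecules at ωB97M-V/def2-TZVP//B3LYP-D3(BJ)/def2-SVP in the gas phase: the endo para path, 17.0 kcal/mol, and the endo meta path, 17.2 kcal/mol, and the exo meta path, 17.4 kcal/mol, and the exo para path, 17.9 kcal/mol, about the same.

For the two endo paths, the barrier in electronic energy above the separated molecules at ωB97M-V/def2-TZVP//B3LYP-D3(BJ)/def2-SVP in the gas phase of the endo meta path and that of the endo para path lie 0.2 kcal/mol apart, which counts as about the same. The endo para path and the endo meta path lie too close to name a winner. Beside the endo para path stand the two exo paths: the barrier in electronic energy above the separated molecules at ωB97M-V/def2-TZVP//B3LYP-D3(BJ)/def2-SVP in the gas phase of the endo para path and that of the exo meta path lie 0.4 kcal/mol apart, which counts as about the same, and the barrier in electronic energy above the separated molecules at ωB97M-V/def2-TZVP//B3LYP-D3(BJ)/def2-SVP in the gas phase of the endo para path and that of the exo para path lie 0.9 kcal/mol apart, which counts as about the same. The series as a whole shows a range of 0.9 kcal/mol between the lowest and the highest value of the barrier in electronic energy above the separated molecules at ωB97M-V/def2-TZVP//B3LYP-D3(BJ)/def2-SVP in the gas phase in the series.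

Where on the path do the transition states stand? The transition state is early in all four paths.

What does each path come to at its product? In rising order of the reaction energy in electronic energy between the separate, relaxed molecules of the two sides at ωB97M-V/def2-TZVP//B3LYP-D3(BJ)/def2-SVP in the gas phase: the endo meta path, -51.9 kcal/mol, and the endo para path, -51.9 kcal/mol, and the exo meta path, -51.9 kcal/mol, and the exo para path, -51.9 kcal/mol, about the same.

And the barriers at the level of the geometries? The calculation yields a barrier on the endo para path of 9.9 kcal/mol in electronic energy above the separated molecules at B3LYP-D3(BJ)/def2-SVP in the gas phase, and a barrier on the endo meta path of 10.0 kcal/mol in electronic energy above the separated molecules at B3LYP-D3(BJ)/def2-SVP in the gas phase. Beside these stand a barrier on the exo meta path of 10.4 kcal/mol in electronic energy above the separated molecules at B3LYP-D3(BJ)/def2-SVP in the gas phase, and a barrier on the exo para path of 10.2 kcal/mol in electronic energy above the separated molecules at B3LYP-D3(BJ)/def2-SVP in the gas phase.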